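Look at the reactant with me, `C/[CH:9]=[C:1](\C)[CH2:2][N:3](C)[NH2:5]`, and read what sits where. C9 is an alkene carbon that carries a methyl group and a hydrogen. Its partner in the double bond, C1, carries a methyl group too and is joined to the methylene carbon C2. C2 is bonded to N3, which bears a methyl group and the terminal nitrogen N5, and H5 is one of the hydrogens on N5.

Which bonds must change to reach `C[CH2:9][C:1](C)=[CH2:2]` and `[H]/[N:5]=[N:3]/C`? C9-H5 forms, N5-H5 breaks, and C2-N3 breaks. Between them, C1-C9 drops to a single bond, C2-C1 rises to a double bond, and N3-N5 rises to a double bond. What do you get when you follow the atoms round, H5, C9, C1, C2, N3, N5? At the saddle point the reacting atoms form a ring of six atoms.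

The saddle point and the minima on both sides of it were optimised at B3LYP-D3(BJ)/def2-SVP in the gas phase; every other level named below is a single point on those structures. Before any energy, the convention: unless something else is named, an energy here is an electronic energy at B3LYP-D3(BJ)/def2-SVP in the gas phase, and a barrier is counted from the minimum at the reactant end of the path.

Now the open questions. What does leaving out the dispersion term do to the barrier of this step? What does the other named level do to it? And how high is the barrier at each of the three?

You hear the shifts before the barriers. Take the nearest relative of the geometry's own level: set against B3LYP-D3(BJ)/def2-SVP, B3LYP/def2-SVP//B3LYP-D3(BJ)/def2-SVP raises the barrier, counted from the minimum at the reactant end of the path, by 1.7 kcal/mol, both in electronic energy in the gas phase. Then the third level: set against B3LYP-D3(BJ)/def2-SVP, M06-2X/def2-TZVP//B3LYP-D3(BJ)/def2-SVP raises the barrier, counted from the minimum at the reactant end of the path, by 8.3 kcal/mol, both in electronic energy in the gas phase.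

And the barriers themselves, in that same order? Keeping the structures of the saddle point and of the minima on both sides as B3LYP-D3(BJ)/def2-SVP gave them, the barrier in electronic energy above the minimum at the reactant end of the path in the gas phase is 43.2 kcal/mol at B3LYP-D3(BJ)/def2-SVP, 45.0 kcal/mol at B3LYP/def2-SVP and 51.5 kcal/mol at M06-2X/def2-TZVP.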